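`C[Si](C)(C)O[CH2:4][C:1][Cl:6]`

H4-C1 has to form and H4-C4 has to break in this reaction: `C[Si](C)(C)O[CH2:4][C:1][Cl:6]>>C[Si](C)(C)O/[CH:4]=[CH:1]/[Cl:6]`. The step drawn here, read from left to right, is a 1,2-shift of hydrogen in a singlet carbene.

What is the molecule on the left? A trimethylsilyl group, three methyl groups on one silicon, is joined through an unlabelled oxygen to C4. C4 has four neighbours: that oxygen, H4, a second hydrogen and C1. C1 is the carbene carbon. Its two neighbours are C4 and Cl6, and it bears no hydrogen. Neither molecule of the step holds a ring, and neither carries a formal charge.

What sits at the reacting atoms besides the atoms that change partners? On C4 stand the oxygen with its silyl group and the second hydrogen, and both keep their places on C4 from left to right. On C1 stands the chlorine Cl6, and it keeps its place on C1.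

Which bonds change? One bond breaks and one forms, and both involve H4: H4-C4 breaks and H4-C1 forms, so this hydrogen ends on the neighbouring carbon. C4-C1 rises to a double bond. C1-Cl6 is drawn as a single bond on both sides. The silicon, its three methyl groups and the oxygen are drawn alike on both sides.

What is new in the product? It is an alkene with the double bond C4-C1 and the new bond H4-C1. C4 now bears the oxygen and one hydrogen, C1 bears Cl6 and the former H4, and the oxygen and the chlorine are drawn trans across the double bond.

Both barriers count from the reactant at its lowest located minimum, at B3LYP-D3(BJ)/def2-SVP, with geometries and harmonic frequencies of that level, as an ideal gas at 298.15 K and 1 atm; in this class one molecule passes through the saddle point. From electronic to Gibbs free energy a barrier adds three changes: zero-point energy, thermal enthalpy, and entropy times minus the temperature. 4.0 kcal/mol in electronic energy, 4.3 kcal/mol in free energy: a correction of +0.3 kcal/mol. One molecule keeps its translation and nearly all its rotation: the entropy term alone comes to +2.0 kcal/mol. Over 117 counted reactions of the class: a median of -1.6 kcal/mol, -2.6 kcal/mol to -0.8 kcal/mol for four in five; here it lies over that range. Among these reactions a correction of -1.6 kcal/mol brought the electronic barrier to the one in free energy, within a margin of 1.0 kcal/mol, in at least four cases in five. 4.0 kcal/mol less 1.6 kcal/mol leaves 2.4 kcal/mol; computed: 4.3 kcal/mol; the gap, 1.9 kcal/mol, lies outside the margin.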